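How does this diazo compound add across a terminal alkyne, and does it matter which way round the two molecules meet?

Good question; let us start from the drawings. The diazo compound is `CC(=O)[CH:7]=[N+:5]=[N-:3]`. Its carbon C7 carries one hydrogen and an acetyl group, and it is bonded to N5, which in turn is bonded to the end nitrogen N3. The alkyne is `CC(C)(C)C[C:6]#[CH:1]`. Its triple bond joins C1, which carries one hydrogen, to C6, which carries a neopentyl group. C7 and N3 are the two atoms that bond to the alkyne. Each product is a five-membered ring holding both nitrogens and three carbons.

Two bonds form on the way to that ring, and there are two ways to pair the atoms. The substituted carbon at nitrogen path bonds C7 to C1 and N3 to C6: `CC(=O)[CH:7]=[N+:5]=[N-:3].CC(C)(C)C[C:6]#[CH:1]>>CC(=O)[C@@H:7]1[N:5]=[N:3][C:6](CC(C)(C)C)=[CH:1]1`. The substituted carbon at carbon path bonds C7 to C6 and N3 to C1: `CC(=O)[CH:7]=[N+:5]=[N-:3].CC(C)(C)C[C:6]#[CH:1]>>CC(=O)[C@H:7]1[N:5]=[N:3][CH:1]=[C:6]1CC(C)(C)C`. On either path C7-N5 drops to a single bond and C1-C6 drops to a double bond. In one product C6 is bonded to N3, and in the other it is bonded to C7, the carbon with the acetyl group.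

What would one expect from the drawings alone? The forecaster reasoned that the filled orbital of the diazo compound would have its largest lobe on C7. It reasoned that the empty orbital of the alkyne would have its largest lobe on C1. The forecaster argued that this match would favour bonding C7 to C1 and N3 to C6. The forecaster thought that the neopentyl group would sit right next to the acetyl group in the other pairing and that the two groups would raise the transition state. It thought that beside a bare nitrogen the same group would meet essentially no opposition. The forecaster expected that the substituted carbon at nitrogen path would have the lower barrier.

Unless the sentence names something else, read every energy as electronic energy at ωB97M-V/def2-TZVP on geometries from B3LYP-D3(BJ)/def2-SVP in the gas phase and every barrier as measured from the separated molecules. The blind forecast that the substituted carbon at nitrogen path would have the lower barrier does not hold: the barrier in electronic energy above the separated molecules at ωB97M-V/def2-TZVP//B3LYP-D3(BJ)/def2-SVP in the gas phase on the substituted carbon at carbon path, 18.7 kcal/mol, and that on the substituted carbon at nitrogen path, 18.4 kcal/mol, are about the same.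

Let us now follow each pairing to its transition state, taking our time over the geometry. In both, the reacting atoms form a ring of five atoms, and the acetyl group is s-trans. Start with the pairing of C7 and C1. Its optimised structure has lengths of 2.19 Å for C7-C1 and 2.28 Å for N3-C6 at the transition state of the substituted carbon at nitrogen path. How far have these bonds come? To answer that we need a measure, and the bond orders are of Wiberg's kind, in the IAO basis, at B3LYP-D3(BJ)/def2-SVP. C7-C1 stands at 32% of its change in bond order at the transition state of the substituted carbon at nitrogen path, and N3-C6 stands at 25% of its change in bond order.

Now turn to the pairing of C7 and C6. Here the optimised structure has lengths of 2.29 Å for C7-C6 and 2.16 Å for N3-C1 at the transition state of the substituted carbon at carbon path. C7-C6 stands at 29% of its change in bond order, and N3-C1 stands at 29% of its change in bond order. N3-C1 and C7-C6 are about equally far along at the transition state of the substituted carbon at carbon path. The transition state is early in both paths.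

Next, set the two barriers side by side. The barrier in electronic energy above the separated molecules at ωB97M-V/def2-TZVP//B3LYP-D3(BJ)/def2-SVP in the gas phase of the substituted carbon at nitrogen path and that of the substituted carbon at carbon path lie 0.3 kcal/mol apart, which counts as about the same. The substituted carbon at nitrogen path and the substituted carbon at carbon path lie too close to name a winner.

The two products can be compared as well. The reaction energy in electronic energy between the separate, relaxed molecules of the two sides at ωB97M-V/def2-TZVP//B3LYP-D3(BJ)/def2-SVP in the gas phase on the substituted carbon at carbon path, -48.5 kcal/mol, and that on the substituted carbon at nitrogen path, -48.6 kcal/mol, are about the same.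

The barriers also come in a second version, and the barrier in electronic energy above the separated molecules at B3LYP-D3(BJ)/def2-SVP in the gas phase on the substituted carbon at carbon path, 14.0 kcal/mol, and that on the substituted carbon at nitrogen path, 15.0 kcal/mol, are about the same.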